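How high does the barrier lie? I turn to the drawing. Here it is: `O=C(C)[O:6][C@@H:2]1[C@H:1]([O:7][C@H:4]([C@H:11]([NH:9]C(=O)Cc2c3ccccc3[nH]c2)[C@H:3]1[O:10]C(C)=O)[O:8]C(=O)C)[CH2:5]OC(C)=O` I see a six-membered ring of five carbons and one oxygen. The ring runs C1-C2-C3-C11-C4-O7, and O7 bonds back to C1. That ring is my moving part. Acetoxy groups sit on C2, C3 and C4. An acetoxymethyl arm hangs from C1, and C11 carries the amide nitrogen N9 with its indolylacetyl arm. What happens here is a tetrahydropyran ring moving out of its chair. The chair is the one in which C5 on C1 is equatorial, O6 on C2 is equatorial, O10 on C3 is equatorial, N9 on C11 is equatorial and O8 on C4 is equatorial. Both geometries and energies were taken from OrbMol v2, a neural network potential.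

The forecast began from a relaxed chair, with no axial load that leaving it could release, and it took the barrier to be at least that of the bare ring. The forecaster allowed that O7 softened the torsions about its bonds to C1 and C4, yet saw the substituents on the neighbouring ring carbons sitting gauche to each other. Toward the transition region, the forecaster reasoned, ring torsions moved toward eclipsing and pushed O6, O10, N9 and O8 into eclipsed arrangements with their polar bonds brought together, which added cost on top of the basic ring strain; that picture was mistaken, since neighbouring groups here are trans, so eclipsing turns their polar bonds apart and sets each group against a hydrogen. O8 on C4 was thought to drift pseudo-axial and gain a little stabilising overlap with the electrons of O7, a small relief. The side chains were judged free to swing away, the amide hydrogen on N9 perhaps keeping a weak contact with a nearby carbonyl oxygen, and the indole arm was taken to contribute little. The forecaster therefore settled on a barrier slightly above that of a simple six-membered ring.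

Now I read the calculation. The ring sets out as a chair and finishes as a twist-boat. The potential approximates ωB97M-V with def2-TZVPD. In the chair the total pucker of the ring is 0.58 Å, at the transition state 0.54 Å, in the twist-boat 0.73 Å. The measure is gas-phase electronic energy, from the starting form. The calculation yields a barrier of 5.9 kcal/mol. The path was followed from a single starting conformer. For the barrier the forecast came to 11.5 kcal/mol, 5.6 kcal/mol too high. End minus start comes to -0.1 kcal/mol, and the two count as level. This is the first leg of a ring inversion; the way on to the other chair was not computed.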